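`C/[C:5](C1OCCO1)=[S+:9]\[O-:4].COC(=O)[CH:6]=[CH2:2]`

The ring of atoms in which the bonds change at the saddle point of this step has five members, C5, S9, O4, C6 and C2, and they come from two molecules: `C/[C:5](C1OCCO1)=[S+:9]\[O-:4].COC(=O)[CH:6]=[CH2:2]>>COC(=O)[C@H:6]1[O:4][S:9][C@@:5](C)(C2OCCO2)[CH2:2]1`. One partner, `C/[C:5](=[S+:9]\[O-:4])C1OCCO1`, is a sulfine: C5 carries a methyl group and a dioxolane ring and stands doubly bonded to S9, and S9 holds O4. S9 bears a formal positive charge and O4 a formal negative one, and the three atoms form a chain with C5 at one end and O4 at the other. The other partner, `[CH2:2]=[CH:6]C(=O)OC`, is methyl acrylate: C6 and C2 are the two carbons of its double bond, C6 carrying the ester group and C2 being a methylene end. Two pairings of ends exist, and the product as drawn names one of them: C5 goes to the methylene end C2, and O4 goes to C6, the carbon with the ester group. Two bonds form, C5-C2 and O4-C6. C5-S9 drops to a single bond, and C2-C6 drops to a single bond. S9-O4 is drawn as a single bond on both sides of the arrow. The product `COC(=O)[C@@H:6]1[CH2:2][C@:5](C)(C2OCCO2)[S:9][O:4]1` carries no formal charges. Its five-membered ring runs from O4 through S9, C5 and C2 to C6, and C6 is bonded to O4. C5 now holds S9, C2, the methyl group and the dioxolane ring, C6 holds O4, C2, the ester group and a hydrogen, and both are stereocentres as drawn. The methyl group, the ester group and the dioxolane ring pass through the step with their own bonds as drawn on the left. The saddle point is endo, with the ester carbonyl group s-cis to the reacting C2-C6 double bond.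

Each number in a solvent rests on single points at the gas-phase geometries, in electronic energy at B3LYP-D3(BJ)/def2-SVP, and is set against the gas phase; the barrier is counted from the complex of the two partners; up to 0.5 kcal/mol counts as about the same. For this cycloaddition the calculation gives a barrier of 19.3 kcal/mol in the gas phase. In the conductor-like model acetonitrile lowers the barrier by 0.7 kcal/mol and toluene lowers it by 0.4 kcal/mol: the second counts as about the same as in the gas phase. In SMD acetonitrile lowers the barrier by 1.3 kcal/mol and toluene lowers it by 0.8 kcal/mol. For acetonitrile SMD leaves the barrier 0.6 kcal/mol below the conductor-like model's, the larger of the two gaps between the models. The charges are IAO charges. The labelled atoms are C5, S9 and O4 of the sulfine and C6 and C2 of methyl acrylate: at them C5-C2 and O4-C6 form, C5-S9 and C2-C6 each drop to a single bond, and S9-O4 is drawn as a single bond on both sides. At the transition state the labelled atoms bear 0.41 e less charge, signs aside, than at the reactant end of the path. Of every 100 steps computed alike whose labelled atoms bear over 0.10 e less charge, signs aside, at the transition state, acetonitrile in the conductor-like model lowers the barrier in 31, leaves it about the same in 35 and raises it in 34: this step is one of the 31 with the lower barrier; in SMD acetonitrile lowers this step's barrier. The def2-SVP basis is too small for the bonds of oxidised sulfur. On the same geometries the more reliable ωB97M-V/def2-TZVP gives this step a gas-phase barrier of 26.9 kcal/mol.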